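`[H]/N=[C:6](\N)[C:8](=C)[C:3](=O)[NH2:2]`

Two bonds have to break and one has to be made: C6-C8 breaks, C3-N2 breaks, and C6-N2 forms. The starting material is `[H]/N=[C:6](\N)[C:8](=C)[C:3](=O)[NH2:2]`. In it C8 carries three things: a terminal methylene group, the amidine carbon C6 and the amide carbonyl carbon C3. The amide nitrogen N2 sits on C3. If N2 leaves C3 and attaches to C6 while C6 lets go of C8, the molecule falls into two fragments. One is `N=[C:6](N)[NH2:2]`, in which C6 now holds three nitrogens. The other is `C=[C:8]=[C:3]=O`, a chain of cumulated double bonds ending in oxygen; in the drawings, C3-C8 rises to a double bond.

The four atoms involved, N2, C3, C8 and C6, are joined in a row in the reactant, and at the saddle point the reacting atoms form a ring of four atoms. The geometries of the saddle point and of the minima on both sides were found at B3LYP-D3(BJ)/def2-SVP. The other two levels are single points on those geometries.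

For a chemist who reads a barrier in a paper, the questions are practical. How high is the climb for this fragmentation? How much does the number move when the level is changed? Which way does it move?

The convention comes next: the level is B3LYP-D3(BJ)/def2-SVP in the gas phase and the energies are given in electronic energy, unless something else is named; a barrier is counted from the minimum at the reactant end of the path.

Now the shifts, one level at a time. The calculation finds that going from B3LYP-D3(BJ)/def2-SVP to M06-2X/def2-TZVP//B3LYP-D3(BJ)/def2-SVP, in electronic energy in the gas phase, lowers the barrier, counted from the minimum at the reactant end of the path, by 1.5 kcal/mol. For the other single-point level, the calculation finds that going from B3LYP-D3(BJ)/def2-SVP to ωB97M-V/def2-TZVP//B3LYP-D3(BJ)/def2-SVP, in electronic energy in the gas phase, lowers the barrier, counted from the minimum at the reactant end of the path, by 2.1 kcal/mol.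

Then the barriers themselves, in the same order of levels. The calculation gives a barrier in electronic energy above the minimum at the reactant end of the path at B3LYP-D3(BJ)/def2-SVP in the gas phase that comes to 95.5 kcal/mol. The next level gives a barrier in electronic energy above the minimum at the reactant end of the path at M06-2X/def2-TZVP//B3LYP-D3(BJ)/def2-SVP in the gas phase that comes to 94.0 kcal/mol. The third gives a barrier in electronic energy above the minimum at the reactant end of the path at ωB97M-V/def2-TZVP//B3LYP-D3(BJ)/def2-SVP in the gas phase that comes to 93.4 kcal/mol.

What do the two fragments cost relative to the starting material? The calculation gives a 53.9 kcal/mol reaction energy in electronic energy between the minima at the two ends of the path at B3LYP-D3(BJ)/def2-SVP in the gas phase. The second level gives a 52.4 kcal/mol reaction energy in electronic energy between the minima at the two ends of the path at M06-2X/def2-TZVP//B3LYP-D3(BJ)/def2-SVP in the gas phase. The third level gives a 53.8 kcal/mol reaction energy in electronic energy between the minima at the two ends of the path at ωB97M-V/def2-TZVP//B3LYP-D3(BJ)/def2-SVP in the gas phase.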